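`Cl/[CH:6]=[CH:1]/[CH:2]=[CH2:7].CC(=O)/[CH:8]=[CH:4]/C(F)(F)F`

Student: When a paper quotes a barrier for this cycloaddition, how far does the number depend on the level that was chosen?

Tutor: Let us begin with the bonds. Two new bonds have to be made, C7-C4 and C6-C8, and both join the diene `[CH2:7]=[CH:2]/[CH:1]=[CH:6]/Cl` to the alkene `CC(=O)/[CH:8]=[CH:4]/C(F)(F)F`. In the diene, C7-C2 drops to a single bond and C1-C6 drops to a single bond, while C2-C1 between them rises to a double bond. In the alkene, C4-C8 drops to a single bond. C6 bears the chlorine, C8 the acetyl group and C4 the trifluoromethyl group, and C7 is a methylene end. Written with its labels, the step is `Cl/[CH:6]=[CH:1]/[CH:2]=[CH2:7].CC(=O)/[CH:8]=[CH:4]/C(F)(F)F>>CC(=O)[C@@H:8]1[C@@H:6](Cl)[CH:1]=[CH:2][CH2:7][C@H:4]1C(F)(F)F`. The product `CC(=O)[C@H]1[C@H](C(F)(F)F)CC=C[C@@H]1Cl` is a cyclohexene as drawn.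

At the saddle point the reacting atoms form a ring of six atoms; the diene is s-cis there and the approach is exo. The saddle point and the minima on both sides were optimised once; every other level is a single point on those structures.

Now your question splits into parts. How high is the barrier at the level of the optimisation? What does each of the other levels give for it? And what does the reaction energy come to at each?

Before any energy, the convention: the level is B3LYP-D3(BJ)/def2-SVP in the gas phase and the energies are given in electronic energy, unless something else is named; a barrier is counted from the separated molecules.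

For the barriers, with the saddle point and the minima on both sides kept as optimised at B3LYP-D3(BJ)/def2-SVP, the barrier in electronic energy above the separated molecules in the gas phase comes to 4.7 kcal/mol at B3LYP-D3(BJ)/def2-SVP, 10.6 kcal/mol at B3LYP-D3(BJ)/def2-TZVP, 8.2 kcal/mol at M06-2X/6-31G(d) and 14.6 kcal/mol at ωB97X-D/def2-TZVP.

The reaction energies deserve a paragraph of their own. The geometry's own level gives a reaction energy in electronic energy between the separate, relaxed molecules of the two sides at B3LYP-D3(BJ)/def2-SVP in the gas phase that comes to -50.0 kcal/mol. Next to it stands a reaction energy in electronic energy between the separate, relaxed molecules of the two sides at B3LYP-D3(BJ)/def2-TZVP//B3LYP-D3(BJ)/def2-SVP in the gas phase that comes to -40.5 kcal/mol. The third entry is a reaction energy in electronic energy between the separate, relaxed molecules of the two sides at M06-2X/6-31G(d)//B3LYP-D3(BJ)/def2-SVP in the gas phase that comes to -55.9 kcal/mol. The fourth is a reaction energy in electronic energy between the separate, relaxed molecules of the two sides at ωB97X-D/def2-TZVP//B3LYP-D3(BJ)/def2-SVP in the gas phase that comes to -48.2 kcal/mol.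

Now the shifts in the barrier, in the same order of levels. Set against B3LYP-D3(BJ)/def2-SVP, B3LYP-D3(BJ)/def2-TZVP//B3LYP-D3(BJ)/def2-SVP raises the barrier, counted from the separated molecules, by 5.9 kcal/mol, both in electronic energy in the gas phase. Set against B3LYP-D3(BJ)/def2-SVP, M06-2X/6-31G(d)//B3LYP-D3(BJ)/def2-SVP raises the barrier, counted from the separated molecules, by 3.6 kcal/mol, both in electronic energy in the gas phase. Set against B3LYP-D3(BJ)/def2-SVP, ωB97X-D/def2-TZVP//B3LYP-D3(BJ)/def2-SVP raises the barrier, counted from the separated molecules, by 10.0 kcal/mol, both in electronic energy in the gas phase.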